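On seeing the two structures, the forecaster thought of a bare insertion with no metal and no catalyst to help. The small molecule is `[C-:8]#[O+:6]` and the larger one is `O=CC1C[CH:7]1O`, a three-membered carbon ring that bears a hydroxyl group on one ring carbon and an aldehyde group on the neighbouring one. The product is `O=CC1C[C:7]1(O)[CH:8]=[O:6]`. Reading the drawn structures, C7 is the ring carbon with the hydroxyl group, and H7 is the hydrogen on it. C7-H7 breaks, C7-C8 forms and C8-H7 forms, so the carbon of the small molecule ends up between C7 and H7 as a new aldehyde group. To fix the names, partner A is `[C-:8]#[O+:6]`, which bears O6 and C8, and partner B is `O=CC1C[CH:7]1O`, which bears H7 and C7.

The forecaster reasoned that the inserting carbon would have to act like a very reluctant carbene. It reasoned that this carbon should be a poor nucleophile and a poor electrophile alike. The bond to hydrogen on a small ring carbon was thought to be a strong one to break. The forecaster thought that the hydroxyl group and the ring could steady some positive character at C7 (a mistake about the ring, since a cyclopropane destabilises positive charge on its own carbons), and it expected that help to be slight. The far aldehyde group was expected to stay a spectator. From this the forecaster expected a very high barrier. For the geometry, the forecaster pictured the hydrogen bridging the two carbons, and it expected the new carbon-carbon bond to be still long at that point. The hydrogen should then be only part of the way across to C8. As to position, the forecaster guessed a central transition state, and it reasoned that the reaction would release little energy while many bonds had to reorganise.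

Now to what the computed path looks like. The path runs in one stage, and the reacting atoms C7, C8 and H7 form a ring of three atoms at the saddle point. The vibration that carries the system over the top shows up as a single imaginary frequency of 1580i cm-1, and of the stretching of the three forming and breaking bonds in the imaginary mode, C7-H7 makes up 94%.

The geometry comes next, starting with the hydrogen. In the starting complex the optimised structure has a C7-H7 distance of 1.09 Å at the reactant end of the path, and at the top of the path it has a C7-H7 distance of 1.71 Å at the transition state. The new bond from that hydrogen to the inserting carbon stands at a C8-H7 distance of 1.10 Å, set beside a C8-H7 distance of 1.12 Å at the product end of the path. The blind forecast of 1.35 Å for C8-H7 at the transition state was 0.25 Å too long. The carbon-carbon contact is the other new bond, and the saddle point shows a C7-C8 distance of 2.14 Å, against a C7-C8 distance of 1.50 Å at the product end of the path. On that distance, the blind forecast of 2.05 Å for C7-C8 at the transition state was 0.09 Å too short, which counts as a hit.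

The energy is the practical question for anyone who wants to make this dialdehyde. A word on conventions is needed here: barriers are counted from the complex of the two partners; unless something else is named they are given in electronic energy, in the gas phase, at ωB97M-V/def2-TZVP//B3LYP-D3(BJ)/def2-SVP. For the overall change the calculation finds a reaction energy in electronic energy between the minima at the two ends of the path at ωB97M-V/def2-TZVP//B3LYP-D3(BJ)/def2-SVP in the gas phase that comes to -3.4 kcal/mol. The choice of functional matters for the climb: on the geometries optimised at B3LYP-D3(BJ)/def2-SVP, the saddle point's and those of the minima on both sides, the barrier in electronic energy above the complex of the two partners in the gas phase comes to 76.0 kcal/mol at B3LYP-D3(BJ)/def2-SVP, 85.1 kcal/mol at M06-2X/def2-TZVP and 85.8 kcal/mol at ωB97M-V/def2-TZVP. Regarding the height of that climb, the blind forecast of 72.0 kcal/mol for the barrier in electronic energy above the complex of the two partners at ωB97M-V/def2-TZVP//B3LYP-D3(BJ)/def2-SVP in the gas phase was 13.8 kcal/mol too low.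

What remains is how far each bond has come when the system sits at the top. For the terms used, the charges are IAO charges and the bond orders are of Wiberg's kind, in the IAO basis, at B3LYP-D3(BJ)/def2-SVP. By that count, C7-H7 has covered 92% of the way to its product bond order at the transition state, and C8-H7 has covered 91% of the way to its product bond order. For the carbon-carbon bond, C7-C8 has covered 58% of the way to its product bond order. Over all of them, the three forming and breaking bonds have made 80% of their change in bond order on average. Where the saddle point lies along the path is then settled: the blind forecast that the transition state would be central does not hold: this is a late transition state.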